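Question: which bonds change in the step `C/[CH:6]=[CH:3]/Cl.FC(F)(F)[C:5](=[O:8])[O:4][OH:1]>>C[C@@H:6]1[C@@H:3](Cl)[O:1]1.FC(F)(F)[C:5]([OH:8])=[O:4]`, and what barrier does the calculation give for it?

On the alkene `C/[CH:6]=[CH:3]/Cl` the reacting carbons are C6 and C3, joined by the double bond C6-C3. C6 bears a methyl group and one hydrogen; C3 bears a chlorine atom and one hydrogen. The peracid `[O:8]=[C:5]([O:4][OH:1])C(F)(F)F` carries a trifluoromethyl group on its carbonyl carbon C5. C5 holds the carbonyl oxygen O8 by a double bond and O4 by a single bond. O4 is joined to O1 through the peroxide bond O1-O4, and O1 carries the hydrogen H1.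

As drawn, from left to right, this step is an epoxidation of an alkene by a peracid (the Prilezhaev reaction).

The oxygen passed to the alkene is O1, the peroxide oxygen that bears H1. C6-O1 forms and C3-O1 forms, and C6-C3 drops to a single bond. O1-O4 breaks and O1-H1 breaks. H1 ends on the carbonyl oxygen of the same molecule: H1-O8 forms. At the carbon of the peracid, C5-O8 drops to a single bond and O4-C5 rises to a double bond. The product `C[C@H:6]1[O:1][C@@H:3]1Cl` holds a new three-membered ring of C6, C3 and O1, with the methyl group on C6 and the chlorine atom on C3. The second product `[O:4]=[C:5]([OH:8])C(F)(F)F` is trifluoroacetic acid, with O8 as its hydroxyl oxygen and O4 as its carbonyl oxygen.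

Counted from the separated molecules: electronic energies, gas phase, geometries from B3LYP-D3(BJ)/def2-SVP throughout.

The barrier of this step: 8.0 kcal/mol at B3LYP-D3(BJ)/def2-SVP; 19.5 kcal/mol at ωB97M-V/def2-TZVP; the move, +11.5 kcal/mol.

The 149 steps of its class computed alike show +12.4 kcal/mol in the median for that change, eight of ten between +10.9 kcal/mol and +13.4 kcal/mol: this step lies inside that span.

Add the class's median to a barrier at B3LYP-D3(BJ)/def2-SVP: in eight of ten or more of these steps the sum lay within 1.5 kcal/mol of the barrier at ωB97M-V/def2-TZVP; on a next step of the class allow for as much.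

On this step itself 8.0 kcal/mol with the median added gives 20.4 kcal/mol, 0.9 kcal/mol from the 19.5 kcal/mol at ωB97M-V/def2-TZVP: within that allowance.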